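`CC(=O)/[CH:6]=[N+:3](\C)[CH2-:1].C/[CH:5]=[CH:8]\OC(F)(F)F`

Two bonds have to be made here, C6-C5 and C1-C8, and no bond is drawn as broken. We put the whole step on the board: `CC(=O)/[CH:6]=[N+:3](\C)[CH2-:1].C/[CH:5]=[CH:8]\OC(F)(F)F>>CC(=O)[C@H:6]1[N:3](C)[CH2:1][C@@H:8](OC(F)(F)F)[C@H:5]1C`. The step drawn here, read from left to right, is a 1,3-dipolar cycloaddition of an azomethine ylide to an alkene.

Take the left partner, `CC(=O)/[CH:6]=[N+:3](\C)[CH2-:1]`. C6 carries the acetyl group and stands joined by a double bond to N3. N3 carries a methyl group and the formal positive charge, and C1 is a methylene end with the formal negative charge. Now the right partner, `C/[CH:5]=[CH:8]\OC(F)(F)F`. C5 carries a methyl group, C8 carries the trifluoromethoxy group, and a double bond joins the two. C5-C8 drops to a single bond in the step, and so does C6-N3. C6 links to C5 and C1 links to C8, so a ring closes through N3. The product, `CC(=O)[C@@H:6]1[C@H:5](C)[C@H:8](OC(F)(F)F)[CH2:1][N:3]1C`, holds a five-membered ring with one nitrogen. The acetyl group remains on C6, the methyl group on C5 and the trifluoromethoxy group on C8. On the path that we follow, the transition state has the endo shape, with methyl as the reference group on the alkene, and it is s-cis at the carbonyl group on C6.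

We keep two conventions on the board. Here the level is B3LYP-D3(BJ)/def2-SVP in the gas phase, energies are told in electronic energy and a barrier is measured from the complex of the two partners, save where something else is named. Charges are IAO charges and bond orders are Wiberg bond orders in the IAO basis. In the calculation, the path has a single stage.

We write C6 opposite C5 and C1 opposite C8 and read off each pair. 4% of the way along the stretch of the path in which the bonds change, the electronic energy at B3LYP-D3(BJ)/def2-SVP in the gas phase lies 5.8 kcal/mol above the complex of the two partners; C6-C5 measures 2.84 Å (bond order 0.06), C1-C8 measures 2.72 Å (0.07).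

Where does the transition state lie on this stretch? 40% of the stretch of the path in which the bonds change lies before the transition state. How far have the bond changes come by then? Judged by how far the bond changes have come at the transition state, 30% on average (under 40% early, over 60% late), the transition state is early; the per cent of the stretch says where it lies on the way, which is another measure. How high is the barrier at that saddle point? The calculation gives an 11.1 kcal/mol barrier at B3LYP-D3(BJ)/def2-SVP in the gas phase, in electronic energy, above the complex of the two partners. Beside it stands a 12.8 kcal/mol barrier at ωB97M-V/def2-TZVP//B3LYP-D3(BJ)/def2-SVP in the gas phase, in electronic energy, above the complex of the two partners.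

We return to C6-C5 and C1-C8 at the saddle point. 40% of the way along the stretch of the path in which the bonds change, the electronic energy at B3LYP-D3(BJ)/def2-SVP in the gas phase lies 11.1 kcal/mol above the complex of the two partners; C6-C5 measures 2.52 Å (bond order 0.24), C1-C8 measures 2.21 Å (0.35).

From the point at 40% of that stretch the energy has 47.2 kcal/mol yet to fall to the minimum at the product end of the path. For the step as drawn we have a reaction energy of -36.1 kcal/mol at B3LYP-D3(BJ)/def2-SVP in the gas phase, in electronic energy, between the minima at the two ends of the path. This step's reaction energy is better taken from ωB97M-V/def2-TZVP, which on the same geometries gives -45.7 kcal/mol.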